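What sits on and next to the reacting atoms can be read straight off the drawing: `[N-:6]=[N+:8]=[O:4].CC(C)OC(=O)[CH:9]=[CH2:5]>>CC(C)OC(=O)[C@H:9]1[O:4][N:8]=[N:6][CH2:5]1`. On the alkene, C9 carries the isopropyl ester group and one hydrogen, and C5, its partner in the double bond, is a methylene end with two hydrogens. The other molecule is a chain of three atoms, O4, N8 and N6, with nothing else attached to any of them; N8 in the middle bears a formal plus charge and N6 at the end a formal minus charge. As drawn, from left to right, this step is a 1,3-dipolar cycloaddition of nitrous oxide to an alkene. The product side is a single molecule, `CC(C)OC(=O)[C@@H:9]1[CH2:5][N:6]=[N:8][O:4]1`, with a five-membered ring and no formal charges. Two new bonds close that ring: O4-C9 ties the oxygen end of the chain to the carbon with the ester group, and N6-C5 ties the nitrogen end to the methylene carbon. Nothing is lost outright as drawn: O4-N8 drops to a single bond, and C9-C5 drops to a single bond. In the ring, N6 and N8 share a double bond. C9 ends up with four different neighbours, namely the ester carbon, O4, C5 and hydrogen, and the drawing gives it one defined configuration. The energies are electronic, in the gas phase; by reaction energy is meant the difference between the separate, relaxed molecules of the two sides; one set of geometries, optimised at B3LYP-D3(BJ)/def2-SVP, serves both levels. This step's reaction energy reads -6.9 kcal/mol at M06-2X/def2-TZVP and -8.9 kcal/mol at ωB97M-V/def2-TZVP: a shift of -2.0 kcal/mol. In this class, with 152 steps counted, the same change of level shifts the reaction energy by -2.5 kcal/mol in the median, by -3.0 kcal/mol to -1.8 kcal/mol in eight of ten; this step is among those counted and lies inside that span. As to a further step of the class, the class's rule gives its reaction energy at ωB97M-V/def2-TZVP as the one at M06-2X/def2-TZVP less 2.5 kcal/mol, with a margin of 0.7 kcal/mol, that span's farthest reach from its median; the margin tells how well the one level can stand in for the other in this class, not how accurate either is. Applied to this step, the rule turns -6.9 kcal/mol into -9.4 kcal/mol (less 2.5 kcal/mol); at ωB97M-V/def2-TZVP the calculation gives -8.9 kcal/mol, 0.5 kcal/mol away, inside the margin.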